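`C/[CH:4]=[CH:1]/[CH:9]=[CH:7]/C=O.FC(F)C[CH:2]=[O:8]`

I begin with what stays put. Both reactions start from the same molecule, `C/[CH:4]=[CH:1]/[CH:9]=[CH:7]/C=O`. Both join it to an aldehyde through the same two new bonds: C7-C2 forms and C4-O8 forms. C4, C1, C9, C7, C2 and O8 end up in a ring of six atoms. C9-C1 rises to a double bond. C7-C9, C1-C4 and C2-O8 each drop to a single bond. Drawn out for the difluoromethyl member, that is `C/[CH:4]=[CH:1]/[CH:9]=[CH:7]/C=O.FC(F)C[CH:2]=[O:8]>>C[C@H:4]1[CH:1]=[CH:9][C@@H:7](C=O)[C@H:2](CC(F)F)[O:8]1`.

Now the one change. The aldehyde of the difluoromethyl member is `FC(F)C[CH:2]=[O:8]`. The aldehyde of the fluoro member is `FC[CH:2]=[O:8]`. C2 gains a bond in both. The carbon attached to C2 carries a difluoromethyl group in one member and a fluorine in the other. I place the change next to a reacting atom, then, and on no reacting atom itself.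

I have four questions. What happens to the barrier? What happens at C7-C2, the bond at C2? What happens at C4-O8, whose oxygen is also bonded to C2? Where does each step end?

The barrier comes before anything else. Energies are given in electronic energy at ωB97M-V/def2-TZVP//B3LYP-D3(BJ)/def2-SVP in the gas phase and a barrier is counted from the separated molecules, unless something else is named. In the calculation, from the fluoro member to the difluoromethyl member the barrier in electronic energy above the separated molecules at ωB97M-V/def2-TZVP//B3LYP-D3(BJ)/def2-SVP in the gas phase goes up by 1.8 kcal/mol, from 20.5 kcal/mol to 22.3 kcal/mol.

Next I look inside each transition state. By bond order is meant the Wiberg bond order in the IAO basis, at B3LYP-D3(BJ)/def2-SVP. I start with C7-C2 and then take C4-O8. How long is each bond, and how much of its change in bond order has each made? The two members are about the same in the C7-C2 distance, the C4-O8 distance, the share of its change in bond order that C7-C2 has made and the share of its change in bond order that C4-O8 has made, all at the transition state.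

Which of the two new bonds has come further within each member? At the transition state of the fluoro member, C4-O8 and C7-C2 are about equally far along, and C4-O8 and C7-C2 are about equally far along at the transition state of the difluoromethyl member.

Where on the path does the saddle point stand? The transition state is central in both members.

Now I go to the end of the step. The reaction energy in electronic energy between the separate, relaxed molecules of the two sides at ωB97M-V/def2-TZVP//B3LYP-D3(BJ)/def2-SVP in the gas phase for the fluoro member, -24.8 kcal/mol, and that for the difluoromethyl member, -24.0 kcal/mol, are about the same.

One further pair of barriers remains for me to set side by side. The barrier in electronic energy above the separated molecules at B3LYP-D3(BJ)/def2-SVP in the gas phase for the difluoromethyl member, 17.4 kcal/mol, is higher than that for the fluoro member, 13.7 kcal/mol.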